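Notes to self, bonds to sort out, reading off `[CH2:1]=[S+:5][O-:3].FC(F)(F)c1ccc([C:8]#[CH:2])cc1>>FC(F)(F)c1ccc([C:8]2=[CH:2][O:3][S:5][CH2:1]2)cc1`. Two new bonds: C1-C8 forms and O3-C2 forms. So the methylene carbon C1 joins the alkyne carbon C8, which carries the aryl ring with its trifluoromethyl group, and the oxygen O3 joins the terminal alkyne carbon C2. C1-S5 drops to a single bond, and C8-C2 drops from a triple to a double bond. S5 stays joined to both C1 and O3. The drawn product has a five-membered ring of C1, S5, O3, C2 and C8.

The step drawn here, read from left to right, is a 1,3-dipolar cycloaddition of a sulfine (a thiocarbonyl oxide) to an alkyne.

The saddle point and the minima on both sides were optimised at B3LYP-D3(BJ)/def2-SVP, and every other level here is a single point on those geometries. At the saddle point the reacting atoms form a ring of five atoms.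

Open questions for later me. How high is the barrier at the geometry's own level? What does B3LYP/def2-SVP give for it, and what does B3LYP-D3(BJ)/6-31G(d) give? How far does each of those two sit from the number at the geometry's own level?

Unless something else is named, an energy here is an electronic energy at B3LYP-D3(BJ)/def2-SVP in the gas phase, and a barrier is counted from the separated molecules. For the step as drawn, the calculation arrives at a barrier in electronic energy above the separated molecules at B3LYP-D3(BJ)/def2-SVP in the gas phase that comes to 13.0 kcal/mol.

Now one functional after another: the basis set stays and the name of the functional changes. That single point comes out with a barrier in electronic energy above the separated molecules at B3LYP/def2-SVP//B3LYP-D3(BJ)/def2-SVP in the gas phase that comes to 19.6 kcal/mol.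

Then one basis set after another: the functional stays as in the geometry's own level and the basis set changes. Here the computed value is a barrier in electronic energy above the separated molecules at B3LYP-D3(BJ)/6-31G(d)//B3LYP-D3(BJ)/def2-SVP in the gas phase that comes to 13.0 kcal/mol.

Now the other end of the step, the reaction energies, in the same order. The starting entry is a reaction energy in electronic energy between the separate, relaxed molecules of the two sides at B3LYP-D3(BJ)/def2-SVP in the gas phase that comes to -65.9 kcal/mol. Next comes a reaction energy in electronic energy between the separate, relaxed molecules of the two sides at B3LYP/def2-SVP//B3LYP-D3(BJ)/def2-SVP in the gas phase that comes to -59.7 kcal/mol. The basis-set change brings a reaction energy in electronic energy between the separate, relaxed molecules of the two sides at B3LYP-D3(BJ)/6-31G(d)//B3LYP-D3(BJ)/def2-SVP in the gas phase that comes to -64.9 kcal/mol.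

Back to the barrier, for the shifts against the geometry's own level. Going from B3LYP-D3(BJ)/def2-SVP to B3LYP/def2-SVP//B3LYP-D3(BJ)/def2-SVP, in electronic energy in the gas phase, raises the barrier, counted from the separated molecules, by 6.6 kcal/mol. For the basis-set change, going from B3LYP-D3(BJ)/def2-SVP to B3LYP-D3(BJ)/6-31G(d)//B3LYP-D3(BJ)/def2-SVP, in electronic energy in the gas phase, moves the barrier, counted from the separated molecules, by 0.1 kcal/mol, which counts as about the same. Outside that comparison, ωB97M-V/def2-TZVP, which benchmarks usually find more accurate, gives this step a barrier of 23.3 kcal/mol and a reaction energy of -51.8 kcal/mol on the same geometries.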